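`C[CH:6]=[O:3].C=[CH:2][C:9](N)=O`

Bonds to make and break here: C6-C2 and O3-C9 on the making side, C9-C2 on the breaking side, and C6-O3 going from double to single, in `C[CH:6]=[O:3].C=[CH:2][C:9](N)=O>>C=[CH:2][C@H:6](C)[O:3][C:9](N)=O`.

A carbon-carbon bond forms, a carbon-oxygen bond forms, a carbon-carbon bond breaks and a carbon-oxygen double bond becomes a single bond: this step and the other members of its class, steps that start from two molecules, taken from a public data set and computed anew, share this pattern of bonds. The class takes in which changing bonds share an atom and leaves out all else in a structure; in size the members go up to 10 non-hydrogen atoms.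

One partner, `C[CH:6]=[O:3]`, is acetaldehyde: C6 is the carbonyl carbon, carrying a methyl group and one hydrogen, and O3 is its carbonyl oxygen. The other, `C=[CH:2][C:9](N)=O`, is acrylamide: C2 is the inner carbon of the vinyl group, carrying one hydrogen and double-bonded to a terminal methylene, and its third bond goes to the amide carbon C9, which also carries the amino group and a carbonyl oxygen. Note for later: the vinyl group is what changes partners, from C9 to C6, and O3 takes its place on C9. The reacting atoms C6, C2, C9 and O3 form a ring of four atoms at the saddle point. The product, `C=[CH:2][C@H:6](C)[O:3][C:9](N)=O`, is a carbamate: C6 is now a stereocentre bearing the methyl group, its hydrogen, the vinyl group and O3, and C9 bears the amino group, its carbonyl oxygen and O3.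

Counted from the separated molecules: electronic energies, gas phase, geometries from B3LYP-D3(BJ)/def2-SVP throughout. From B3LYP-D3(BJ)/def2-SVP to ωB97M-V/def2-TZVP this step's barrier goes from 70.2 kcal/mol to 74.4 kcal/mol: by +4.2 kcal/mol. Over 73 steps of the class, computed alike, that change has a median of +3.8 kcal/mol; its middle eight tenths run from +2.1 kcal/mol to +5.8 kcal/mol: this step lies inside that span. Add the class's median to a barrier at B3LYP-D3(BJ)/def2-SVP: in eight of ten or more of these steps the sum lay within 2.0 kcal/mol of the barrier at ωB97M-V/def2-TZVP; on a next step of the class allow for as much. Left as it stands, this step's 70.2 kcal/mol at B3LYP-D3(BJ)/def2-SVP lies 4.2 kcal/mol from its barrier at ωB97M-V/def2-TZVP; with the median added the sum reads 74.0 kcal/mol and misses by 0.4 kcal/mol: within the allowance. This step belongs to the 73 steps counted.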